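`c1cc(C2CC2)c[n:5]c1.C[C:3](=[O:8])[O:7][OH:9]`

Reacting atoms first. N5 is the nitrogen of a six-membered ring, `c1c[n:5]cc(C2CC2)c1`, bonded to two ring carbons and carrying no substituent of its own. Both of those carbons bear hydrogen. The cyclopropyl group sits on a ring carbon bonded to one of them, with that carbon between it and N5. The partner is `C[C:3](=[O:8])[O:7][OH:9]`: C3 carries a methyl group and the carbonyl oxygen O8, and it is also bonded to O7, which is linked to O9, and O9 bears H9.

As drawn: `c1cc(C2CC2)c[n:5]c1.C[C:3](=[O:8])[O:7][OH:9]>>c1cc(C2CC2)c[n+:5]([O-:9])c1.C[C:3]([OH:8])=[O:7]`

As drawn, from left to right, this step is an oxidation of a pyridine at nitrogen to its N-oxide by a peracid.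

N5-O9 forms, joining the ring nitrogen to the end oxygen of the peracid. On the peracid side, O9-O7 breaks and O9-H9 breaks, which cuts O9 loose from both of its old neighbours. H9-O8 forms, placing that hydrogen on the carbonyl oxygen of the partner. C3-O8 drops to a single bond, and O7-C3 rises to a double bond. In the products, N5 bears O9, with a formal plus charge on N5 and a formal minus charge on O9, and C3 is the carbon of a carboxylic acid group.

In this class two molecules meet at the saddle point; its barriers here are measured from the separated molecules, at B3LYP-D3(BJ)/def2-SVP, on that level's own geometries and harmonic frequencies, each gas ideal at 1 atm, 298.15 K. A Gibbs free energy of activation adds to the electronic barrier the changes in zero-point energy, thermal enthalpy and, times minus the temperature, entropy. This step's correction, +10.8 kcal/mol, is the barrier in free energy, 22.3 kcal/mol, less the electronic barrier, 11.5 kcal/mol. At the saddle point the two partners travel and tumble as one body; the free motion that is lost shows in the entropy term, +10.8 kcal/mol by itself. In the 58 steps counted for this class the median correction is +10.2 kcal/mol, four in five from +9.7 kcal/mol to +12.4 kcal/mol; this step's correction lies inside that range. The electronic barrier of a further step, raised by 10.2 kcal/mol, estimates the barrier in free energy; the margin, 2.2 kcal/mol, was enough for at least four in five counted steps. 11.5 kcal/mol plus 10.2 kcal/mol makes 21.7 kcal/mol; computed: 22.3 kcal/mol; the gap, 0.6 kcal/mol, lies inside the margin.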